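`CC[O:9][C@:4]1(CC(C)(C)C)[N:3]=[N:2]1>>CC[O:9][C:4]CC(C)(C)C.[N:3]#[N:2]`

`CC[O:9][C@@:4]1(COC(C)(C)C)[N:3]=[N:2]1>>CC[O:9][C:4]COC(C)(C)C.[N:3]#[N:2]`

As drawn, from left to right, either reaction is a loss of dinitrogen from a diazirine to a carbene.

What stays the same in both reactions is the reacting core. Each starting molecule holds a three-membered ring of C4, N3 and N2, with a double bond drawn between N3 and N2. C4 is the one ring carbon, and it bears two substituents outside the ring: an ethoxy group, attached through O9, and a methylene carbon. In both the tert-butyl member and the tert-butoxy member, the C4-N3 bond breaks and the C4-N2 bond breaks, and the drawing shows no new bond forming. N3 and N2 leave as dinitrogen, drawn with a triple bond between them. C4 remains as the carbene carbon of the other product, still carrying the ethoxy group and the methylene carbon. One group is changed. In the tert-butyl member, the methylene carbon bears a tert-butyl group, attached through its central carbon; in the tert-butoxy member, it bears a tert-butoxy group, attached through an oxygen atom. The changed group stands on none of the reacting atoms. The methylene carbon stands between this group and C4.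

The zero of both barriers is the reactant at its lowest located minimum; each structure is the one optimised at B3LYP-D3(BJ)/def2-SVP, whatever the level of its energy; every barrier below is an electronic energy in the gas phase; gaps of 1.0 kcal/mol or less are left uncalled.

For the tert-butyl member the barrier at B3LYP/def2-SVP is 27.6 kcal/mol, for the tert-butoxy member it is 25.0 kcal/mol; between the two lies a gap of 2.6 kcal/mol, the tert-butoxy member being the lower.

The barriers at B3LYP-D3(BJ)/def2-SVP are 27.5 kcal/mol for the tert-butyl member and 25.6 kcal/mol for the tert-butoxy member; the tert-butoxy member's is the lower by 1.9 kcal/mol.

The change from B3LYP/def2-SVP to B3LYP-D3(BJ)/def2-SVP moves the tert-butyl member's barrier by -0.1 kcal/mol and the tert-butoxy member's by +0.6 kcal/mol; with its sign, as the tert-butoxy member's barrier less the tert-butyl member's, the gap reads -2.6 kcal/mol and then -1.9 kcal/mol: a move of 0.7 kcal/mol.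

Over 102 counted pairs, made of 78 reactions of this class, a single barrier moves by a median of 0.5 kcal/mol, the gap of a pair by a median of 0.4 kcal/mol, signs left aside; eight of ten gaps keep within 0.7 kcal/mol; the order that is called at B3LYP/def2-SVP, in 61 pairs, stands at B3LYP-D3(BJ)/def2-SVP in 55, is turned round in none and is too close to call in 6; this pair is among those counted.

With a further pair of the class in view, the estimate of the gap at B3LYP-D3(BJ)/def2-SVP is the gap at B3LYP/def2-SVP, to within 0.7 kcal/mol in eight cases of ten; the barriers themselves move somewhat further: 0.5 kcal/mol in the median against 0.4 kcal/mol, less than twice as far; none of these numbers says how accurate either level is.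

With 0.7 kcal/mol, the move of this pair's gap lies within the 0.7 kcal/mol that eight of ten keep; and the order stands: the lower barrier is the tert-butoxy member's at B3LYP/def2-SVP and at B3LYP-D3(BJ)/def2-SVP.

How often such an estimate holds was counted on some computed cases of the class; for further cases it may hold less often.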